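`CO[Si](OC)(OC)/[CH:9]=[CH:5]\[O:6][CH2:1][CH:7]=[CH2:2]`

A trimethoxysilyl group sits on C9, one end of a carbon-carbon double bond. The other end, C5, carries the ether oxygen O6. O6 is joined to C1, the methylene end of an allyl chain that runs through C7 to the terminal C2. The step as drawn is `CO[Si](OC)(OC)/[CH:9]=[CH:5]\[O:6][CH2:1][CH:7]=[CH2:2]>>CO[Si](OC)(OC)[C@H:9]([CH2:2][CH:7]=[CH2:1])[CH:5]=[O:6]`. As drawn, from left to right, this step is a Claisen-type [3,3]-sigmatropic rearrangement of an allyl vinyl or allyl aryl ether, sulfide or amine.

Which bonds change? C9-C2 forms and O6-C1 breaks. C5-O6 rises to a double bond and C1-C7 rises to a double bond. C9-C5 drops to a single bond and C7-C2 drops to a single bond. In the calculation the reacting atoms form a ring of six atoms at the transition state, in a chair.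

What might one foresee from the drawing alone? From these structures the forecaster reasoned that the silyl group on C9 would stabilize partial positive character near that carbon. It also expected the cis geometry at C9 and C5 to raise the chair a little. The forecaster judged that the barrier would lie somewhat below that of the bare parent ether. The forecaster argued that O6-C1 should be weak and polarized, and that it would run ahead of the forming C9-C2. The forecaster concluded that the transition state would be central, with bond breaking dominant and the new bond still long. It expected a single barrier with no intermediate, so that the path would run in one stage.

Now the path itself. Throughout, unless something else is named, an energy here is an electronic energy at B3LYP-D3(BJ)/def2-SVP in the gas phase and a barrier is counted from the minimum at the reactant end of the path. In the same way, the bond orders are of Wiberg's kind, in the IAO basis and the charges are IAO charges. The bonds to watch are C9-C2 and O6-C1, and at 4% of the stretch of the path in which the bonds change, the electronic energy at B3LYP-D3(BJ)/def2-SVP in the gas phase is 11.1 kcal/mol above the minimum at the reactant end of the path, with C9-C2 at 2.73 Å (bond order 0.04), O6-C1 at 1.50 Å (0.85).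

Where does the transition state lie? The transition state lies at 38% of the stretch of the path in which the bonds change. The blind forecast that the transition state would be central holds: judged by how far the bond changes have come at the transition state, 42% on average (under 40% early, over 60% late), the transition state is central; the per cent of the stretch says where it lies on the way, which is another measure.

How high is that transition state? In the calculation the climb comes to a 30.2 kcal/mol barrier above the minimum at the reactant end of the path, in electronic energy at ωB97M-V/def2-TZVP//B3LYP-D3(BJ)/def2-SVP in the gas phase. Beside it stands a 23.6 kcal/mol barrier above the minimum at the reactant end of the path, in electronic energy at B3LYP-D3(BJ)/def2-SVP in the gas phase. On the height, the blind forecast of 26.0 kcal/mol for the barrier in electronic energy above the minimum at the reactant end of the path at B3LYP-D3(BJ)/def2-SVP in the gas phase came out 2.4 kcal/mol too high.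

Do C9-C2 and O6-C1 change together or one after the other? O6-C1 has made half of its change by 34% of the stretch of the path in which the bonds change, and C9-C2 has made half of its change by 55% of that stretch. As for the sequence, the blind forecast that O6-C1 would change before C9-C2 along the path holds: along the path C9-C2 lags behind O6-C1. The forecast that the path would run in one stage holds: along the path the bonds change in one stage.

Back at C9-C2 and O6-C1, at 73% of the stretch of the path in which the bonds change, the electronic energy at B3LYP-D3(BJ)/def2-SVP in the gas phase is 10.9 kcal/mol above the minimum at the reactant end of the path, with C9-C2 at 1.98 Å (bond order 0.70), O6-C1 at 2.32 Å (0.09).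

The point at 73% of that stretch is not the path's end: its energy stands 28.2 kcal/mol above the minimum at the product end of the path. The calculation gives a reaction energy of -17.3 kcal/mol between the minima at the two ends of the path, in electronic energy at B3LYP-D3(BJ)/def2-SVP in the gas phase.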